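Which groups sit on or next to the reacting atoms of `COC(=O)[C:5](C#N)=[N+:8]=[N-:9].C[C:6]#[C:4]C#N>>COC(=O)[C@@:5]1(C#N)[N:8]=[N:9][C:6](C)=[C:4]1C#N`?

As drawn, from left to right, this step is a 1,3-dipolar cycloaddition of a diazo compound to an alkyne.

C5 is the diazo carbon. It bears a methyl ester group and a cyano group, and it carries no hydrogen. Attached to it stands the chain of N8 and N9, with N9 as the terminal atom. N8 carries a formal positive charge and N9 a formal negative charge. In the alkyne, a triple bond joins C4 and C6. C4 bears a cyano group and C6 a methyl group, so the two alkyne carbons carry different groups.

Which atoms of the two molecules are joined? The three-atom unit of C5, N8 and N9 has two ends, C5 and N9. As labelled, C5 is joined to C4, the alkyne carbon with the cyano group. N9 is joined to C6, the alkyne carbon with the methyl group.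

Which bonds change as drawn? Two bonds form: C5-C4 and N9-C6. No bond breaks, and no atom is lost. C5-N8 drops to a single bond. C4-C6 drops from a triple bond to a double bond. N8-N9 is drawn as a double bond on both sides of the arrow.

What is new in the product? A five-membered ring of C5, N8, N9, C6 and C4 has closed. C5 is now a ring carbon with four different groups, the ester, a cyano group, N8 and C4, and it is drawn with a defined configuration. The formal charges on N8 and N9 are gone. The cyano group on C4 and the methyl group on C6 now stand on a ring double bond.

On geometries from B3LYP-D3(BJ)/def2-SVP throughout: electronic energies in the gas phase, with barriers from the separated molecules. From B3LYP-D3(BJ)/def2-SVP to ωB97M-V/def2-TZVP this step's barrier goes from 18.6 kcal/mol to 23.2 kcal/mol: by +4.6 kcal/mol. Eight of ten of the 226 steps of its class computed alike show a move between +2.8 kcal/mol and +6.4 kcal/mol, with a median of +3.7 kcal/mol: this step lies inside that span. What to allow for on a next step of this class computed alike: 2.7 kcal/mol around the barrier at B3LYP-D3(BJ)/def2-SVP with the class's median added, as in eight of ten or more of these steps. For this step the sum is 22.3 kcal/mol and the barrier at ωB97M-V/def2-TZVP 23.2 kcal/mol: 0.9 kcal/mol apart, within the allowance.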